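In `O=[C:4]1[CH2:8][C@:9](c2ccco2)(C(F)(F)F)[O:5]1>>O=[C:4]=[O:5].FC(F)(F)[C:9](c1ccco1)=[CH2:8]`, the reacting carbon C9 carries a furan ring, bound through the carbon next to the furan oxygen, and a trifluoromethyl group; its neighbour C8 is a methylene carbon, and C4 bears a carbonyl oxygen. The step drawn here, read from left to right, is a loss of carbon dioxide from a beta-lactone ([2+2] cycloreversion to an alkene). The reactant `O=[C:4]1[CH2:8][C@:9](c2ccco2)(C(F)(F)F)[O:5]1` is a four-membered ring that runs from C4 through C8 and C9 to O5 and closes on C4, and C9 is drawn with a defined configuration. The product side has two separate molecules. One is carbon dioxide, `O=[C:4]=[O:5]`, built from C4, O5 and the carbonyl oxygen, with C4 at its centre. The other is the alkene `[CH2:8]=[C:9](c1ccco1)C(F)(F)F`, built from the remaining atoms, with C8 as its terminal methylene end. The C8-C4 bond breaks, and the C9-O5 bond breaks. C8-C9 rises to a double bond, and O5-C4 rises to a double bond. No pair of atoms unbonded in the reactant is bonded on the product side. With its double bond to C8, C9 has three substituents in the alkene, and the drawn stereocentre is gone. All energies are electronic energies in the gas phase; only the level of the energy changes: the geometries are those of B3LYP-D3(BJ)/def2-SVP; reaction energies are differences between the separate, relaxed molecules of the two sides. For this step the calculation gives a reaction energy of -18.5 kcal/mol at B3LYP/def2-SVP and of -14.6 kcal/mol at B3LYP-D3(BJ)/def2-SVP; the shift is +3.9 kcal/mol. For this class (172 counted steps), shifts run from +3.4 kcal/mol to +4.8 kcal/mol in eight cases of ten, with a median of +4.2 kcal/mol; this step, one of those counted, lies inside that span. For a further step in this class, add 4.2 kcal/mol to its reaction energy at B3LYP/def2-SVP to estimate the one at B3LYP-D3(BJ)/def2-SVP, allowing 0.8 kcal/mol, as far as that span reaches from the median; the margin is on the shift between the two levels alone, not on how accurate either level is. This step by the rule: -18.5 kcal/mol plus 4.2 kcal/mol comes to -14.3 kcal/mol, where B3LYP-D3(BJ)/def2-SVP gives -14.6 kcal/mol; the difference, 0.3 kcal/mol, is inside the margin.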